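On seeing the two structures, the forecaster thought of an ene reaction running through a cyclic array with no intermediate on the way. The drawn structures set the frame. In `[NH:8]=[CH2:1].C/[CH:2]=[C:6](\N)[CH3:4]>>C[CH:2]([NH:8][CH3:1])[C:6](N)=[CH2:4]` a small imine meets an enamine that carries a methyl group on the carbon bearing the amino group. For the naming used below, partner A is `C/[CH:2]=[C:6](/[CH3:4])N`, which bears C2, C4, C6 and H4, and partner B is `[CH2:1]=[NH:8]`, which bears C1 and N8. Two bonds form and one breaks: C2-N8 forms, H4-C1 forms, and C4-H4 breaks. Of the bonds that stay, C6-C2 drops to a single bond, C4-C6 rises to a double bond, and C1-N8 drops to a single bond. The product `C=C(N)C(C)NC` is again an enamine, now with a terminal methylene end.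

The forecaster reasoned that the amino group on C6 makes C2 the electron-rich end of the alkene. It reasoned further that N8 is the rich end of the imine and C1 its poor end. The requested connectivity would then join rich to rich and send the hydrogen to the poor carbon, which the forecaster judged a mismatch of polarities. That mismatch was expected to remove the stabilisation by charge transfer that a matched pairing would enjoy, so the barrier should lie somewhat above that of an ordinary thermal ene step. Against this the forecaster argued that the cyclic geometry would cost nothing extra and that the allylic position of the hydrogen should help. The forecaster thought that a product that is again an enamine would supply no strong driving force. On geometry, the forecaster assumed that the bond to nitrogen would still be long at the saddle point, since it thought such bonds tend to be slow to form in ene steps. The breaking bond from C4 to hydrogen was expected to be clearly stretched. With forming and breaking both partly advanced and no polar bias to shift the saddle, the forecaster concluded that the transition state should be central.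

The calculation locates one saddle point, at which the reacting atoms form a ring of six atoms, and the path runs in one stage. The optimised structure has a single imaginary frequency of 933i cm-1. Geometry comes before energy in what follows. For the new bond from carbon to nitrogen, the saddle point shows C2-N8 at 1.81 Å at the transition state, against C2-N8 at 1.46 Å at the product end of the path. On this distance, the blind forecast of 2.10 Å for C2-N8 at the transition state came out 0.29 Å too long. The bond that releases the hydrogen starts with C4-H4 at 1.11 Å at the reactant end of the path and is found as C4-H4 at 1.27 Å at the transition state. The forecast of 1.36 Å for C4-H4 came out 0.09 Å too long, which counts as a hit. The receiving end of the transfer appears as H4-C1 at 1.58 Å.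

The energies need a convention: what follows is electronic energy at ωB97M-V/def2-TZVP on geometries from B3LYP-D3(BJ)/def2-SVP in the gas phase wherever nothing else is named, with each barrier counted from the separated molecules. At the level of the geometries, the cost can be split between the two molecules. Bending the enamine into its shape at the saddle point requires an electronic distortion energy of partner A of 27.4 kcal/mol at B3LYP-D3(BJ)/def2-SVP in the gas phase. The imine requires an electronic distortion energy of partner B of 10.1 kcal/mol at B3LYP-D3(BJ)/def2-SVP in the gas phase. What the two deformed molecules recover from each other is an electronic interaction energy of -7.7 kcal/mol between the two distorted partners at the transition state at B3LYP-D3(BJ)/def2-SVP in the gas phase. At that same level the result is a barrier in electronic energy above the separated molecules at B3LYP-D3(BJ)/def2-SVP in the gas phase that comes to 29.9 kcal/mol. The refined single-point energy yields a barrier in electronic energy above the separated molecules at ωB97M-V/def2-TZVP//B3LYP-D3(BJ)/def2-SVP in the gas phase that comes to 39.4 kcal/mol. Regarding this height, the blind forecast of 34.0 kcal/mol for the barrier in electronic energy above the separated molecules at ωB97M-V/def2-TZVP//B3LYP-D3(BJ)/def2-SVP in the gas phase came out 5.4 kcal/mol too low.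

What remains is the position of the saddle point along the bond changes, and here a definition is required: the charges are IAO charges and the bond orders are of Wiberg's kind, in the IAO basis, at B3LYP-D3(BJ)/def2-SVP. Electron density moves between the molecules, in that partner A has given up 0.19 e of charge at the transition state. Bond by bond, C2-N8 stands at 59% of its change in bond order at the transition state, while H4-C1 stands at 34% of its change in bond order. For the breaking bond, C4-H4 stands at 35% of its change in bond order. In the calculation, on average the three forming and breaking bonds stand at 43% of their change in bond order. As to where that places the saddle point, the blind forecast that the transition state would be central holds: this is a central transition state.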